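`C[Si:3](C)(C)[C:5](C1CCC1)=[O:2]`

Bonds to make and break on this one: Si3-O2 and Si3-C5, in the reaction as drawn: `C[Si:3](C)(C)[C:5](C1CCC1)=[O:2]>>C[Si:3](C)(C)[O:2][C:5]C1CCC1`. As drawn, from left to right, this step is a 1,2-shift of silicon from carbon to oxygen in an acylsilane.

Left side first. It is one neutral molecule with ten non-hydrogen atoms, and its centre is a carbonyl group: C5 is double-bonded to O2 and singly bonded to Si3. Si3 carries three methyl groups, a trimethylsilyl group. C5 also carries a cyclobutyl ring, four carbons, attached through one of them. Si3 and O2 have no bond between them on this side; they are two bonds apart, linked through C5.

Right side: again one neutral molecule, an isomer of the left one with the same ten non-hydrogen atoms. Si3-O2 is the new bond. Si3-C5 breaks in the same step, which leaves silicon attached to oxygen and cut off from C5. C5-O2 drops to a single bond. O2 carries two bonds on each side of the drawing: one double bond on the left, two single bonds on the right, which makes it a bridging oxygen between Si3 and C5. C5 holds four bonds on the left and two on the right, and it is drawn with zero hydrogens and zero charge, a carbene centre. The molecule on the right is a siloxycarbene.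

The class is one in which one molecule becomes another; both reaction energies are taken between the reactant and the product, each at its lowest located minimum, the reactant side's energy being taken off the product side's; the geometries, the harmonic frequencies and the energies all come from one level, B3LYP-D3(BJ)/def2-SVP in the gas phase; 298.15 K, every species an ideal gas at 1 atm. The correction of this step is -0.7 kcal/mol: its reaction energy is 30.7 kcal/mol in electronic energy and 30.0 kcal/mol in free energy. The correction splits into -0.8 kcal/mol from zero-point energy and thermal enthalpy and +0.1 kcal/mol from the entropy term. Leaving the class aside and counting all 14,077 computed steps in which one molecule becomes another, none larger than 26 non-hydrogen atoms, the middle one of the corrections is 0.0 kcal/mol; four in five stay between -1.7 kcal/mol and +2.8 kcal/mol; for a step whose class is not counted, that gives: the electronic reaction energy as it stands, margin 2.8 kcal/mol. Within the class, over 105 counted steps, the correction has its median at -0.8 kcal/mol; -1.5 kcal/mol to -0.1 kcal/mol holds four of five; the step told here stands inside that range. For a further step of the class: take 0.8 kcal/mol off its electronic reaction energy to obtain the one in free energy; margin 0.7 kcal/mol, as far as that range reaches from the median; such a margin covers the correction alone and says nothing of how accurate either reaction energy is. Worked on this step, the rule by the count of molecules keeps 30.7 kcal/mol; computed: 30.0 kcal/mol; 0.7 kcal/mol apart, inside the count's margin of 2.8 kcal/mol. The class's rule yields 30.7 kcal/mol less 0.8 kcal/mol, that is 29.9 kcal/mol, and leaves 0.1 kcal/mol to the computed 30.0 kcal/mol: inside the class's margin of 0.7 kcal/mol; on this step the class's rule is the closer of the two.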